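On the left of `C[C:6](=O)[C@:3]1(C2CC2)[CH:8]=[CH:5][CH:1]=[CH:4]1>>C[C:6](=O)[C@H:8]1[C:3](C2CC2)=[CH:4][CH:1]=[CH:5]1` we see an acetyl group and a cyclopropyl group on the same ring carbon, C3. The acetyl group is attached through its carbonyl carbon, C6. The central ring has five carbons and two double bonds. The ring neighbours of C3 are C8 and C4, and each of them carries one hydrogen. In the drawing C8 is double-bonded to C5, and C4 is double-bonded to C1. On the right we find C6 on C8, while the cyclopropyl group is still on C3. So C6-C3 breaks and C6-C8 forms. In the ring as drawn, C3-C4 and C5-C1 each rise to a double bond, and C8-C5 and C1-C4 each drop to a single bond.

As drawn, from left to right, this step is a [1,5]-sigmatropic shift of an acyl group around a cyclopentadiene ring.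

What would we expect from these structures alone? The forecaster reasoned that an acyl group would migrate easily. It thought the carbon-oxygen pi system would overlap with the ring diene in a bridged arrangement. The forecaster judged that C6 would never be left as a bare centre. It weighed that help against the intrinsic cost of a carbon shift and guessed a number for the barrier. The forecaster reasoned that in a pericyclic shift C6-C3 and C6-C8 would change together. It argued that a mild energy release would put the transition state near the middle of the path. It expected no intermediate and no hidden shoulder on a path of one stage.

Now we turn to the calculation. Energies are given in electronic energy at B3LYP-D3(BJ)/def2-SVP in the gas phase, unless something else is named, and a barrier is counted from the minimum at the reactant end of the path. Likewise, the charges are IAO charges and the bond orders are of Wiberg's kind, in the IAO basis.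

We start at the reactant end and keep our eyes on C6 and its two partners, C3 and C8. 2% into the stretch of the path in which the bonds change, the electronic energy at B3LYP-D3(BJ)/def2-SVP in the gas phase stands at 4.1 kcal/mol above the minimum at the reactant end of the path; C6-C8 is 2.28 Å long (bond order 0.07), C6-C3 is 1.59 Å long (0.84).

Where does the transition state lie? The transition state comes at 52% of the stretch of the path in which the bonds change. On its position, the blind forecast that the transition state would be central holds: the two forming and breaking bonds have made 49% of their change in bond order at the transition state, on average: by that measure (under 40% early, over 60% late) it is central; where it lies on the way, in per cent of the stretch, is another measure.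

Where do C6-C3 and C6-C8 stand along that stretch? C6-C3 is half changed at 49% of the stretch of the path in which the bonds change, and C6-C8 is half changed at 55% of that stretch. For the sequence of the two bonds, the blind forecast that the two bonds would change together along the path has the numbers leaning slightly against it: they put the breaking of C6-C3 ahead, though not by enough on every measure for a firm call. The forecast that the path would run in one stage holds: the path has a single stage.

How high is the climb? The calculation has a barrier of 21.2 kcal/mol in electronic energy above the minimum at the reactant end of the path at ωB97M-V/def2-TZVP//B3LYP-D3(BJ)/def2-SVP in the gas phase. Beside it stands a barrier of 18.4 kcal/mol in electronic energy above the minimum at the reactant end of the path at B3LYP-D3(BJ)/def2-SVP in the gas phase. The blind forecast of 24.0 kcal/mol for the barrier in electronic energy above the minimum at the reactant end of the path at B3LYP-D3(BJ)/def2-SVP in the gas phase lies 5.6 kcal/mol over the calculated value.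

We go on over the top and read C6-C8 and C6-C3 once more. 97% into the stretch of the path in which the bonds change, the electronic energy at B3LYP-D3(BJ)/def2-SVP in the gas phase stands at 1.6 kcal/mol above the minimum at the reactant end of the path; C6-C8 is 1.57 Å long (bond order 0.88), C6-C3 is 2.26 Å long (0.07). The point at 97% of that stretch is not the path's end: its energy stands 6.0 kcal/mol above the minimum at the product end of the path. The whole step comes with a -4.4 kcal/mol reaction energy in electronic energy between the minima at the two ends of the path at B3LYP-D3(BJ)/def2-SVP in the gas phase.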